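In `C[C:1]#[N+:9][S-:7].COC[C:4]#[N:3]>>COC[c:4]1[s:7][n:9][c:1](C)[n:3]1` the bonds to be made are C1-N3, from the carbon of the nitrile sulfide to the cyano nitrogen, and S7-C4, from its sulfur to the cyano carbon, and no pair of bonded atoms is parted. The step drawn here, read from left to right, is a 1,3-dipolar cycloaddition of a nitrile sulfide to a cyano group. The first reactant, `C[C:1]#[N+:9][S-:7]`, is the nitrile sulfide: C1 is triple-bonded to N9, N9 bears the formal positive charge, and S7, joined to N9, bears the formal negative charge. A methyl group sits on C1. The second reactant, `COC[C:4]#[N:3]`, is methoxyacetonitrile, with a methoxymethyl group on C4 of its cyano group. The product, `COC[c:4]1[n:3][c:1](C)[n:9][s:7]1`, is a neutral thiadiazole whose five-membered ring runs S7, N9, C1, N3, C4. C1-N9 and N3-C4, triple on the reactant side, are each a double bond in a Kekulé drawing of that ring. The formal charges on N9 and S7 are absent from the product side.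

The level is B3LYP-D3(BJ)/def2-SVP in the gas phase, for geometries and harmonic frequencies too; the class is one in which two molecules become one; for both reaction energies the reactant side's energy is taken off the product side's: a difference between the separate, relaxed molecules of the two sides; 298.15 K, every species an ideal gas at 1 atm. For this step the calculation gives a reaction energy of -53.5 kcal/mol in electronic energy and of -37.2 kcal/mol in free energy: its correction is +16.3 kcal/mol. The entropy term alone comes to +13.8 kcal/mol: the product is one molecule where two moved and turned freely, and that motion is now vibration; the remaining +2.5 kcal/mol of the correction comes from zero-point energy and thermal enthalpy. Class aside, over 22,021 computed steps in which two molecules become one, none larger than 28 non-hydrogen atoms, +18.1 kcal/mol is the median correction, and from +16.1 kcal/mol to +19.7 kcal/mol lie four in five; for a similar step of a class not counted here: add 18.1 kcal/mol to its electronic reaction energy; margin 2.0 kcal/mol. That count is mostly of cycloadditions, though, and a whole class of any kind can lie outside its margin, often at about 15 kcal/mol. Narrowed to this class (61 counted steps) the median correction is +17.4 kcal/mol and four in five fall between +16.4 kcal/mol and +18.3 kcal/mol; this step lies under that range. The class's rule gives a further step's reaction energy in free energy as its electronic reaction energy plus 17.4 kcal/mol, give or take 1.0 kcal/mol (how far that range reaches from its median); a margin here is on the correction alone, not on the reaction energy's own accuracy. Here the rule by the count of molecules yields -35.4 kcal/mol and the calculation -37.2 kcal/mol: a gap of 1.8 kcal/mol, inside that rule's margin of 2.0 kcal/mol. Worked with the class's median, -53.5 kcal/mol plus 17.4 kcal/mol comes to -36.1 kcal/mol, 1.1 kcal/mol from the computed -37.2 kcal/mol, outside the class's margin of 1.0 kcal/mol; here the class's rule comes nearer.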